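Carbon monoxide, `[C-:1]#[O+:8]`, carries a formal negative charge on its carbon C1 and a formal positive charge on its oxygen O8, and a triple bond joins the two atoms. In the acid `C#C[C:2](=O)[OH:3]`, C2 is the carboxyl carbon: it bears an ethynyl group, a doubly bonded oxygen and the hydroxyl oxygen O3. The step is drawn as `[C-:1]#[O+:8].C#C[C:2](=O)[OH:3]>>C#C[C:2](=O)[C:1](=[O:8])[OH:3]`. Reading the two sides against each other, C1 ends up between C2 and O3. The new bonds are C1-C2 and C1-O3, and C2-O3 breaks, so carbon monoxide is inserted into the bond between the carboxyl carbon and its hydroxyl oxygen. C1-O8 is a triple bond on the left and a double bond on the right. The ethynyl group and the doubly bonded oxygen stay on C2 as drawn, and C2 is now a ketone carbon, while the carboxyl group is built on C1.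

The saddle point and the minima on both sides were optimised at B3LYP-D3(BJ)/def2-SVP; every other level is a single point on those geometries. At the saddle point three of the four labelled atoms form a ring: C1, C2 and O3, with C1-O8 outside it. How high is this saddle point, and what number does each level give for it?

Barriers are counted from the separated molecules; unless something else is named they are given in electronic energy, in the gas phase, at B3LYP-D3(BJ)/def2-SVP. For this step the calculation finds a barrier in electronic energy above the separated molecules at B3LYP-D3(BJ)/def2-SVP in the gas phase that comes to 58.4 kcal/mol. The single point that keeps the basis set of the optimisation yields a barrier in electronic energy above the separated molecules at B3LYP/def2-SVP//B3LYP-D3(BJ)/def2-SVP in the gas phase that comes to 61.0 kcal/mol. Two further single points use another basis set. One of them gives a barrier in electronic energy above the separated molecules at M06-2X/def2-TZVP//B3LYP-D3(BJ)/def2-SVP in the gas phase that comes to 65.2 kcal/mol. The other gives a barrier in electronic energy above the separated molecules at ωB97M-V/def2-TZVP//B3LYP-D3(BJ)/def2-SVP in the gas phase that comes to 63.6 kcal/mol.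

What part does the dispersion term play in the barrier of this step? At B3LYP-D3(BJ)/def2-SVP, in electronic energy, the D3(BJ) dispersion term lowers the barrier, counted from the separated molecules, by 2.5 kcal/mol. And how far do the two remaining levels stand from the level of the optimisation? Going from B3LYP-D3(BJ)/def2-SVP to M06-2X/def2-TZVP//B3LYP-D3(BJ)/def2-SVP, in electronic energy in the gas phase, raises the barrier, counted from the separated molecules, by 6.7 kcal/mol. Then, going from B3LYP-D3(BJ)/def2-SVP to ωB97M-V/def2-TZVP//B3LYP-D3(BJ)/def2-SVP, in electronic energy in the gas phase, raises the barrier, counted from the separated molecules, by 5.2 kcal/mol.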